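`CC(C)O/[CH:6]=[CH:3]\[CH2:9][O:4][C:5]#[N:7]>>CC(C)O[C@@H:6]([CH:3]=[CH2:9])[N:7]=[C:5]=[O:4]`

`c1cc(/[CH:6]=[CH:3]\[CH2:9][O:4][C:5]#[N:7])co1>>c1cc([C@@H:6]([N:7]=[C:5]=[O:4])[CH:3]=[CH2:9])co1`

The two reactions drawn here belong to one class: read from left to right, each is a [3,3]-sigmatropic rearrangement of an allylic cyanate or thiocyanate to an isocyanate or isothiocyanate.

Notes to self: what stays the same is the whole reacting chain. In both the isopropoxy member and the 3-furyl member, the starting molecule is an allylic cyanate: C6 is double-bonded to C3, C3 is joined to the methylene carbon C9, C9 to O4, O4 to C5, and C5 is triple-bonded to N7. These six atoms are the reacting atoms, and at the transition state they form a ring of six atoms. One bond forms, N7-C6, and one breaks, O4-C9. In the same step, C3-C6 drops to a single bond, C9-C3 rises to a double bond, C5-O4 rises to a double bond, and N7-C5 goes from triple to double. The one group that changes is the substituent on C6, an atom that gains a bond. In the isopropoxy member it is an isopropoxy group, attached through its oxygen; in the 3-furyl member it is a furan ring, attached through a ring carbon. Both products are isocyanates: C6 is a stereocentre holding that group, N7 and C3, with C3 and C9 as the terminal alkene.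

At 1.0 kcal/mol or less a gap counts as too close to call; no structure is optimised anew for the other kind of energy: geometries and harmonic frequencies are those of B3LYP-D3(BJ)/def2-SVP; the barriers are told at B3LYP-D3(BJ)/def2-SVP, in the gas phase, all of them; the zero of both barriers is the reactant at its lowest located minimum; zero-point-corrected means that the zero-point energy of the harmonic vibrations is added to the electronic energy.

The isopropoxy member comes to a barrier of 9.3 kcal/mol in electronic energy, the 3-furyl member to one of 15.2 kcal/mol, a gap of 5.9 kcal/mol with the isopropoxy member as the lower.

In the zero-point-corrected energy one finds a barrier of 8.1 kcal/mol for the isopropoxy member and of 13.6 kcal/mol for the 3-furyl member: the isopropoxy member has the lower one, by 5.5 kcal/mol.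

The isopropoxy member's barrier moves by -1.2 kcal/mol from electronic energy to the zero-point-corrected energy, the 3-furyl member's by -1.6 kcal/mol; the gap, the 3-furyl member's barrier less the isopropoxy member's, goes from +5.9 kcal/mol to +5.5 kcal/mol: a move of 0.4 kcal/mol.

Taking the counted pairs of the class together, 206 pairs of 148 reactions, the same change of the kind of energy moves a barrier by 1.1 kcal/mol in the median and a pair's gap by 0.2 kcal/mol, sizes without sign; eight of ten gaps move by 0.3 kcal/mol or less; among the 141 pairs with a called gap in electronic energy the order is the same in the zero-point-corrected energy for 138, the other way round for none and too close to call for 3; this pair is among those counted.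

As for a further pair of this class, the gap in electronic energy carries over to the zero-point-corrected energy as it is, within 0.3 kcal/mol in eight cases of ten; a single barrier is another matter: its median move, 1.1 kcal/mol, is at least twice the gap's, 0.2 kcal/mol; these numbers are on the change of the kind of energy alone, not on how true the harmonic treatment is.

This pair's gap moves by 0.4 kcal/mol, beyond the 0.3 kcal/mol that eight of ten keep; the isopropoxy member has the lower barrier in electronic energy and in the zero-point-corrected energy alike: the order holds.

How often such an estimate holds was counted on some computed cases of the class; for further cases it may hold less often.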